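Which carbon of the alkyne ends up bonded to nitrogen?

We start from the two molecules on the board, `C[N+:1](=[CH2:2])[N-:4]C(=O)C(F)(F)F` and `c1coc([C:3]#[CH:7])c1`. In the one with two nitrogens, N1 carries the methyl group and a formal positive charge, and it is double-bonded to the methylene carbon C2. Its neighbour N4 carries a formal negative charge and the trifluoroacetyl group. So this molecule offers two reacting ends, C2 and N4, with N1 between them. The other molecule is a furan ring with a terminal alkyne on it: C3 is the alkyne carbon attached to the ring, and C7 is the alkyne carbon that keeps its hydrogen. Two ends meet two carbons, and there are exactly two ways to pair them.

Let us draw both. The substituted carbon at nitrogen path is `C[N+:1](=[CH2:2])[N-:4]C(=O)C(F)(F)F.c1coc([C:3]#[CH:7])c1>>C[N:1]1[CH2:2][CH:7]=[C:3](c2ccco2)[N:4]1C(=O)C(F)(F)F`. Here C2-C7 forms and N4-C3 forms, and C3, with its furan ring, ends up on the acylated nitrogen. The substituted carbon at carbon path is `C[N+:1](=[CH2:2])[N-:4]C(=O)C(F)(F)F.c1coc([C:3]#[CH:7])c1>>C[N:1]1[CH2:2][C:3](c2ccco2)=[CH:7][N:4]1C(=O)C(F)(F)F`. Here C2-C3 forms and N4-C7 forms, and C3 ends up on the former methylene carbon. On both paths C2-N1 drops to a single bond, and the alkyne's triple bond ends as a double bond. Each product holds a five-membered ring with its two nitrogens bonded to each other; the rings differ in which carbon bears the furan.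

Three things are open. How far has each new bond come at each transition state? Do the two new bonds of a path keep pace, or does one run on alone? And how high is each barrier, and can the calculation tell the two paths apart?

We follow the new bonds through their bond orders, and bond orders are Wiberg bond orders in the IAO basis, at B3LYP-D3(BJ)/def2-SVP. Take the substituted carbon at nitrogen path, with C3 heading for N4. C2-C7 has made 40% of its change in bond order at the transition state of the substituted carbon at nitrogen path, and N4-C3 has made 8% of its change in bond order. Comparing the pair, at the transition state of the substituted carbon at nitrogen path, N4-C3 is less advanced than C2-C7. On average the two forming bonds stand at 24% of their change in bond order at the transition state of the substituted carbon at nitrogen path.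

Now the other pairing, with C3 heading for C2. C2-C3 has made 32% of its change in bond order at the transition state of the substituted carbon at carbon path, and N4-C7 has made 22% of its change in bond order. On average the two forming bonds stand at 27% of their change in bond order.

Next come the heights, and we fix our scale for them: energies are given in electronic energy at ωB97M-V/def2-TZVP//B3LYP-D3(BJ)/def2-SVP in the gas phase and a barrier is counted from the separated molecules, unless something else is named. The barrier in electronic energy above the separated molecules at ωB97M-V/def2-TZVP//B3LYP-D3(BJ)/def2-SVP in the gas phase on the substituted carbon at carbon path, 8.5 kcal/mol, and that on the substituted carbon at nitrogen path, 9.5 kcal/mol, are about the same. What is the gap between them? The barrier in electronic energy above the separated molecules at ωB97M-V/def2-TZVP//B3LYP-D3(BJ)/def2-SVP in the gas phase of the substituted carbon at nitrogen path and that of the substituted carbon at carbon path lie 0.9 kcal/mol apart, which counts as about the same. And our opening question? The substituted carbon at carbon path and the substituted carbon at nitrogen path lie too close to name a winner.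

What do the two transition states look like side by side? The transition state is early in both paths. How far have the forming bonds come on average? The mean share of their change in bond order that the two forming bonds have made at the transition state of the substituted carbon at carbon path, 27%, and that at the transition state of the substituted carbon at nitrogen path, 24%, are about the same. How evenly do the two bonds of each path share the change? The synchronicity at the transition state of the substituted carbon at nitrogen path, 0.33, is smaller than that at the transition state of the substituted carbon at carbon path, 0.81.

And the two products, set against the starting molecules? The reaction energy in electronic energy between the separate, relaxed molecules of the two sides at ωB97M-V/def2-TZVP//B3LYP-D3(BJ)/def2-SVP in the gas phase on the substituted carbon at nitrogen path, -59.3 kcal/mol, is higher than that on the substituted carbon at carbon path, -61.5 kcal/mol.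

One further pair of barriers belongs on the board. The barrier in electronic energy above the separated molecules at B3LYP-D3(BJ)/def2-SVP in the gas phase on the substituted carbon at carbon path, 3.8 kcal/mol, is higher than that on the substituted carbon at nitrogen path, 1.4 kcal/mol.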